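The forecaster in this case had the drawn structures, the bonds that change, the level, the medium and the question in front of it, and it saw no number of the calculation. Nothing in the drawings gives a distance, a bond order or an energy. The reaction as drawn is `Fc1ccc([N:7]=[N+:5]=[N-:3])cc1.C[C:9]#[C:2]C(F)F>>C[c:9]1[n:3][n:5][n:7](-c2ccc(F)cc2)[c:2]1C(F)F`. As drawn, from left to right, this step is a 1,3-dipolar cycloaddition of an azide to an alkyne. Partner A is `[N-:3]=[N+:5]=[N:7]c1ccc(F)cc1`, which bears N3, N5 and N7, and partner B is `C[C:9]#[C:2]C(F)F`, which bears C2 and C9.

N3 is the terminal atom of the azide chain, N7 is the atom bonded to the para-fluorophenyl ring, and N5 stands between them. C2 and C9 are joined by a triple bond; C2 carries the difluoromethyl group and C9 carries the methyl group. The bonds that form are N7-C2 and N3-C9. The product holds a five-membered ring of three nitrogens and two carbons.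

Three questions remained for a reader of these structures: how long the forming bonds would be at the transition state, where that point would lie on the path, and how high the barrier would be. The forecaster reasoned that the difluoromethyl group would pull electron density out of the triple bond. That should make C9 the more electrophilic end of the alkyne. It mistook N3 for the more nucleophilic end, which in an azide is the substituted nitrogen, here N7. On that mistaken premise, it thought N7 would carry the positive character of the dipole, which in fact lies on the central N5, and be less ready to bond. The forecaster concluded that N3-C9 should be the shorter of the two forming bonds at the transition state. On the barrier, the forecaster reasoned that the step would have the intrinsic barrier of an internal alkyne with only modest activation. It expected the cost to lie in bending the linear azide and the linear alkyne. Partial bending of both fragments and the lengths it pictured should place the transition state in the middle of the path.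

What does the calculation find at the saddle point? The path runs in one stage, through a structure with a single imaginary frequency of 384i cm-1. Of the stretching of the two forming bonds in the imaginary mode, N3-C9 makes up 70%. The optimised structure has N3-C9 measuring 2.12 Å at the transition state. The forecast of 2.15 Å for N3-C9 was 0.03 Å too long, which counts as a hit. The second new bond appears with N7-C2 measuring 2.22 Å. The forecast of 2.35 Å for N7-C2 was 0.13 Å too long, which counts as a hit. The path closes with N7-C2 measuring 1.37 Å at the product end of the path and N3-C9 measuring 1.37 Å.

How far have the bonds come at the saddle point? Here, charges are IAO charges and bond orders are Wiberg bond orders in the IAO basis, at B3LYP-D3(BJ)/def2-SVP. The structure carries a bond order of 0.25 for N7-C2 at the transition state and a bond order of 0.32 for N3-C9. Within the two partners, the calculation assigns a bond order of 2.11 for N5-N3 and a bond order of 2.44 for C2-C9. N7-C2 has made 21% of its change in bond order, and N3-C9 has made 24% of its change in bond order. On average the two forming bonds stand at 22% of their change in bond order, with a synchronicity of 0.93 at the transition state. N3-C9 and N7-C2 are about equally far along at the transition state. As to the place of the saddle point on the path, the blind forecast that the transition state would be central does not hold: the transition state is early.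

The frontier orbitals come next: the gap from the HOMO of partner A to the LUMO of partner B at B3LYP-D3(BJ)/def2-SVP, 6.6 eV, and the gap from the HOMO of partner B to the LUMO of partner A at B3LYP-D3(BJ)/def2-SVP, 6.6 eV, are about the same.

Now the energies. Unless the sentence names something else, read every energy as free energy (harmonic, 1 atm) at ωB97M-V/def2-TZVP on geometries from B3LYP-D3(BJ)/def2-SVP in the gas phase and every barrier as measured from the complex of the two partners. The two ends of the path are separated by a reaction energy of -57.7 kcal/mol in free energy (harmonic, 1 atm) between the minima at the two ends of the path at ωB97M-V/def2-TZVP//B3LYP-D3(BJ)/def2-SVP in the gas phase. On the surrounding medium, at B3LYP-D3(BJ)/def2-SVP, in electronic energy, the SMD (solvation model based on density) continuum model of acetonitrile in place of the gas phase moves the barrier, counted from the complex of the two partners, by 0.0 kcal/mol: the two values count as about the same. At B3LYP-D3(BJ)/def2-SVP, in electronic energy, the SMD (solvation model based on density) continuum model of toluene in place of the gas phase moves the barrier, counted from the complex of the two partners, by 0.5 kcal/mol: the two values count as about the same.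

How high is the climb itself? The barrier in free energy (harmonic, 1 atm) above the complex of the two partners in the gas phase, always with the saddle point and the minima on both sides as optimised at B3LYP-D3(BJ)/def2-SVP, comes to 22.9 kcal/mol at B3LYP-D3(BJ)/def2-SVP, 27.7 kcal/mol at M06-2X/6-311+G(d,p), 25.7 kcal/mol at M06-2X/6-31G(d), 23.7 kcal/mol at PBE0-D3(BJ)/def2-TZVP and 26.5 kcal/mol at ωB97M-V/def2-TZVP. The blind forecast of 29.0 kcal/mol for the barrier in free energy (harmonic, 1 atm) above the complex of the two partners at ωB97M-V/def2-TZVP//B3LYP-D3(BJ)/def2-SVP in the gas phase was 2.5 kcal/mol too high.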